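How far can someone get on this step from the drawing alone, and how far off does that leave them?

Start with what the forecaster had in hand. It could see the structures and which bonds change, and the computed numbers stayed hidden from it. The drawing is this: `CO[c:3]1[cH:2][cH:4]o[cH:6]1.Fc1c(F)c(F)c(C[CH:5]=[O:8])c(F)c1F>>CO[C:3]1=[CH:2][C@@H:4]2O[C@H:6]1[C@@H:5](Cc1c(F)c(F)c(F)c(F)c1F)[O:8]2`. The step drawn here, read from left to right, is a hetero-Diels-Alder reaction of a diene with a heterodienophile. Partner A is `CO[c:3]1[cH:2][cH:4]o[cH:6]1`, which bears C2, C3, C4 and C6, and partner B is `[O:8]=[CH:5]Cc1c(F)c(F)c(F)c(F)c1F`, which bears C5 and O8.

Read the labels with care. Partner A is a five-membered ring with one oxygen. C3 carries the methoxy group and is bonded to C2 and C6, and C4 and C6 flank the ring oxygen. Partner B ends in the aldehyde group C5-O8, and a methylene links that group to a pentafluorophenyl ring. Two bonds form, C6-C5 and C4-O8, and these close a bridge across partner A. C3-C2 gains double-bond character, and C2-C4, C3-C6 and C5-O8 drop to single bonds.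

The forecaster reasoned that the methoxy group on C3 would feed electron density into the ring, with C6 the carbon to gain from it. It reasoned that the pentafluorophenyl group would pull on C5 through the methylene and make that carbon more electrophilic. The forecaster concluded that C6 and C5 should be the best-matched pair, so C6-C5 should be the advanced bond while C4-O8 should stay considerably longer. The forecaster thought the ring a reluctant partner and the aldehyde group a weak one, so it expected a barrier that the substituents would lower only in part. The forecaster judged the product only modestly stabilised, so it expected a transition state that would be central.

Now the calculation. Here the level is ωB97M-V/def2-TZVP//B3LYP-D3(BJ)/def2-SVP in the gas phase, energies are told in enthalpy and a barrier is measured from the separated molecules, save where something else is named. The cost of the step comes apart into distortion and interaction: the 28.0 kcal/mol of electronic energy to distort partner A, the 23.2 kcal/mol of electronic energy to distort partner B and the electronic interaction energy of -36.6 kcal/mol between them add up to the barrier of 14.6 kcal/mol in electronic energy above the separated molecules at B3LYP-D3(BJ)/def2-SVP in the gas phase. The height to carry forward is an 18.3 kcal/mol barrier above the separated molecules, in enthalpy at ωB97M-V/def2-TZVP//B3LYP-D3(BJ)/def2-SVP in the gas phase. The blind forecast of 24.0 kcal/mol for the barrier in enthalpy above the separated molecules at ωB97M-V/def2-TZVP//B3LYP-D3(BJ)/def2-SVP in the gas phase was 5.7 kcal/mol too high. The step as a whole comes to a -3.2 kcal/mol reaction energy between the separate, relaxed molecules of the two sides, in enthalpy at ωB97M-V/def2-TZVP//B3LYP-D3(BJ)/def2-SVP in the gas phase.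

Turn to the saddle point itself, which the calculation characterises by a single imaginary frequency of 409i cm-1. Take the carbon-carbon bond: the optimised structure has C6-C5 at 1.81 Å at the transition state. The forecast of 2.05 Å for C6-C5 was 0.24 Å too long. The carbon-oxygen bond comes next, at C4-O8 at 2.11 Å. The forecast of 2.45 Å for C4-O8 was 0.34 Å too long.

To say how far the bonds have come, by bond order is meant the Wiberg bond order in the IAO basis, by charge the IAO charge, at B3LYP-D3(BJ)/def2-SVP. Between the partners, partner A has given up 0.36 e of charge at the transition state. The two new bonds show a C6-C5 bond order of 0.64 at the transition state and a C4-O8 bond order of 0.32. In terms of progress, C6-C5 stands at 67% of its change in bond order, and C4-O8 stands at 35% of its change in bond order. On average the two forming bonds stand at 51% of their change in bond order. The blind forecast that the transition state would be central holds: the transition state is central.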